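`Cl[C:8]1=[CH:6][CH:2]=[CH:7]C1.O=C/[CH:5]=[CH:4]/Cl>>O=C[C@H:5]1[C@:8]2(Cl)C[C@@H:7]([CH:2]=[CH:6]2)[C@@H:4]1Cl`

`C[C:8]1=[CH:6][CH:2]=[CH:7]C1.O=C/[CH:5]=[CH:4]/Cl>>C[C@:8]12C[C@H:7]([CH:2]=[CH:6]1)[C@@H:4](Cl)[C@@H:5]2C=O`

One class holds both reactions shown: taken from left to right as drawn, either one is a Diels-Alder reaction.

The chloro member and the methyl member share one partner on the left-hand side: the open-chain aldehyde `O=C/[CH:5]=[CH:4]/Cl`, in which a double bond joins C5 and C4, C5 carries the formyl group and C4 carries a chlorine atom. Beside it stands a five-membered ring with double bonds between C8 and C6 and between C2 and C7; a methylene carbon links C7 to C8 and closes that ring. The right-hand side is a single bicyclic molecule: `O=C[C@@H:5]1[C@@H:4](Cl)[C@@H:7]2[CH:2]=[CH:6][C@@:8]1(Cl)C2` in the chloro member, `C[C@@:8]12[CH:6]=[CH:2][C@@H:7](C1)[C@@H:4](Cl)[C@@H:5]2C=O` in the methyl member. Two bonds form in each reaction, C8-C5 and C7-C4, and they close a six-membered ring of C8, C6, C2, C7, C4 and C5, with the methylene carbon as a bridge between C7 and C8. C8-C6, C2-C7 and C5-C4 each drop to a single bond, and C6-C2 rises to a double bond. The changed group stands on C8: a chlorine atom in the chloro member, a methyl group in the methyl member. It sits directly on an atom whose bonds change, on both sides: on the left-hand side C8 is doubly bonded to C6, and on the right-hand side C8 is a bridgehead that carries the new bond to C5.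

Neither the kind of energy nor the medium changes: each number is an electronic reaction energy in the gas phase; lower means more negative or less positive, and a lower member is named only where the two differ by more than 1.0 kcal/mol; both reaction energies are defined alike: the difference between the separate, relaxed molecules of the two sides, with the left-hand side subtracted; the same structures, those optimised at B3LYP-D3(BJ)/def2-SVP, are used at both levels.

The reaction energies at B3LYP-D3(BJ)/def2-SVP are -28.2 kcal/mol (the chloro member) and -26.8 kcal/mol (the methyl member); the chloro member's reaction energy is the lower of the two, by 1.4 kcal/mol.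

For the reaction energy at B3LYP-D3(BJ)/def2-TZVP the calculation returns -20.5 kcal/mol for the chloro member and -19.5 kcal/mol for the methyl member; with a difference of 1.0 kcal/mol no lower member is named.

The difference, the methyl member's reaction energy less the chloro member's, is itself a reaction energy: that of a formal exchange, the methyl member's reaction run forwards and the chloro member's run backwards.

Between B3LYP-D3(BJ)/def2-SVP and B3LYP-D3(BJ)/def2-TZVP the shifts in reaction energy are +7.7 kcal/mol for the chloro member, +7.3 kcal/mol for the methyl member; the difference reads +1.4 kcal/mol at B3LYP-D3(BJ)/def2-SVP and +1.0 kcal/mol at B3LYP-D3(BJ)/def2-TZVP and so changes by 0.4 kcal/mol.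

The count for this class covers 3,580 pairs built from 3,825 reactions: signs aside, the median is 7.7 kcal/mol for a reaction energy's shift and 0.4 kcal/mol for a difference's change, and 0.9 kcal/mol bounds the change in eight pairs out of ten; a lower member can be named at B3LYP-D3(BJ)/def2-SVP in 2,304 pairs: at B3LYP-D3(BJ)/def2-TZVP the same member is lower in 2,049, the other in 27, and the call is too close in 228; this pair is part of that count.

For a pair of the class that was not counted, carry the difference at B3LYP-D3(BJ)/def2-SVP over unchanged; eight times out of ten the difference at B3LYP-D3(BJ)/def2-TZVP lies within 0.9 kcal/mol of that; the ranking is kept in 2,049 of 2,304 ranked pairs; one reaction energy alone shifts by 7.7 kcal/mol in the median, at least double the 0.4 kcal/mol of a difference; whether either level is right in itself, these counts do not say.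

Carried over unchanged, this pair's difference would be off by 0.4 kcal/mol, within the 0.9 kcal/mol allowed; and a ranking is possible at B3LYP-D3(BJ)/def2-SVP (the chloro member lower) but not at B3LYP-D3(BJ)/def2-TZVP.

How often such an estimate holds was counted on some computed cases of the class; for further cases it may hold less often.

B3LYP-D3(BJ)/def2-TZVP puts the reaction energies too high: on the same geometries ωB97M-V/def2-TZVP gives -31.4 kcal/mol for the chloro member and -30.3 kcal/mol for the methyl member.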